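`N[C:1](C(O)C[CH3:2])=[O:5]`

The question is what has to be made and broken between C1, C2, O5 and H2 in `N[C:1](C(O)C[CH3:2])=[O:5]>>N[C:1]1([OH:5])C(O)C[CH2:2]1`, and what each of these atoms bears in the product. The steps of one class all share one pattern of changing bonds between the same elements; in this step a carbon-carbon bond forms, a hydrogen-oxygen bond forms, a carbon-hydrogen bond breaks and a carbon-oxygen double bond becomes a single bond; the members are steps that start from one molecule, taken from two public data sets and computed anew. For the class it counts which bonds change and which of them share an atom, nothing else in the molecule; no member has more than 10 non-hydrogen atoms.

C2-C1 and O5-H2 have to be made, C2-H2 has to be broken, and C1-O5 drops to a single bond. The reactant is an open-chain primary amide with four carbons in its chain. C1 is the carbonyl carbon of the amide: it bears the amino group, the double-bonded O5 and the chain carbon that carries a hydroxyl group. From that carbon the chain runs through one methylene carbon to C2, the terminal methyl carbon, and H2 is one of the three hydrogens on C2. C1 and C2 stand at the two ends of this chain. At the saddle point C1, C2, H2 and O5 make up a ring of four atoms. The new C2-C1 bond closes a cyclobutane in the product. C1 now bears the amino group, a hydroxyl group made of O5 and the former H2, and two ring carbons, and C2 is a ring methylene carbon.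

In this class one molecule passes through the saddle point; its barriers here are measured from the minimum at the reactant end of the path, at B3LYP-D3(BJ)/def2-SVP, gas phase, on that level's own geometries and harmonic frequencies. The energy that vibrations keep at absolute zero, the zero-point energy, differs between starting point and saddle point: that difference is added to the electronic barrier. A correction of -3.4 kcal/mol leads from this step's barrier of 85.2 kcal/mol in electronic energy to 81.8 kcal/mol with zero-point energy. 96 steps of the class are counted: their median correction is -3.5 kcal/mol, and four of five run from -4.5 kcal/mol to -2.6 kcal/mol; this step's correction lies inside that range. With only the electronic barrier of a further step in hand: take off 3.5 kcal/mol, keep 1.0 kcal/mol as margin; at least four of five counted steps lay inside. On this step the rule predicts 81.7 kcal/mol, the calculation finds 81.8 kcal/mol, 0.1 kcal/mol away, inside the margin.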